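What exactly happens to the two molecules in this step, atom by atom?

Let us start from the drawing: `[CH:9]#[N+:7][CH2-:6].CO/[CH:5]=[CH:3]/[N+](=O)[O-]>>CO[C@@H:5]1[CH:9]=[N:7][CH2:6][C@H:3]1[N+](=O)[O-]`.

The step drawn here, read from left to right, is a 1,3-dipolar cycloaddition of a nitrile ylide to an alkene.

Begin with the alkene. C5 and C3 are the two carbons of its double bond, and each carries one hydrogen. C5 also bears a methoxy group, and C3 bears a nitro group. These two groups are drawn trans across the double bond.

Now the nitrile ylide. Its terminal carbon, C9, carries one hydrogen and stands at the end of a carbon-nitrogen triple bond. The nitrogen, N7, has a formal positive charge. C6 is a methylene end with a formal negative charge.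

Next, compare the product side. Two bonds form. C9-C5 is a new bond from the terminal carbon of the ylide to the carbon with the methoxy group. C6-C3 is a new bond from the methylene end to the carbon with the nitro group. C5-C3 drops to a single bond. The carbon-nitrogen triple bond of the ylide is drawn as a double bond in the product, and the formal charges on N7 and C6 are gone.

The product is one molecule, with a five-membered ring that contains one nitrogen. Both C5 and C3 are now stereocentres, each with its configuration drawn.

Both reaction energies are taken between the separate, relaxed molecules of the two sides, the reactant side's energy being taken off the product side's; throughout this class two molecules become one; geometries, harmonic frequencies and energies are all computed at B3LYP-D3(BJ)/def2-SVP in the gas phase; 298.15 K, every species an ideal gas at 1 atm.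

This step has an electronic reaction energy of -63.7 kcal/mol; in free energy it stands at -45.7 kcal/mol: a correction of +18.0 kcal/mol.

+13.7 kcal/mol is the entropy term by itself: two freely moving molecules have become one, which trades translation and rotation for vibration; the rest of the correction, +4.3 kcal/mol, is zero-point energy and thermal enthalpy.

For the 22,021 computed steps of whatever class in which two molecules become one, the largest with 28 non-hydrogen atoms, the corrections centre on a median of +18.1 kcal/mol, with four in five between +16.1 kcal/mol and +19.7 kcal/mol; where no class is known, add 18.1 kcal/mol to the electronic reaction energy and keep a margin of 2.0 kcal/mol. That count is mostly of cycloadditions, though, and a whole class of any kind can lie outside its margin, often at about 15 kcal/mol.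

The 262 steps counted for this class have their median correction at +19.4 kcal/mol, and four in five of the corrections lie between +18.3 kcal/mol and +20.3 kcal/mol; this step's own correction lies under that range.

For a further step of the class: add 19.4 kcal/mol to its electronic reaction energy to obtain the one in free energy; margin 1.1 kcal/mol (how far that range reaches from its median); what the margin covers is the correction's spread, not the error of a reaction energy.

For this step the count of molecules alone leads to -45.6 kcal/mol, the calculation to -45.7 kcal/mol: a gap of 0.1 kcal/mol, inside the count's margin of 2.0 kcal/mol.

By the class's rule the estimate is -63.7 kcal/mol plus 19.4 kcal/mol, or -44.3 kcal/mol: a gap of 1.4 kcal/mol to the computed -45.7 kcal/mol, outside that rule's margin of 1.1 kcal/mol; here the coarser rule comes nearer. This step's electronic reaction energy is better taken from ωB97M-V/def2-TZVP, which on the same geometries gives -71.5 kcal/mol.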